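How high is the barrier to the step `C1CC1[S-:4].C[S:2][S:6]c1ccccc1Cl>>C[S:2][S:4]C1CC1.Clc1ccccc1[S-:6]`?

The step drawn here, read from left to right, is a thiol-disulfide exchange, in which a thiolate attacks one sulfur of a disulfide and the other sulfur leaves as a thiolate. This calculation treats one thiolate anion and one disulfide in a continuum model of the solvent, with no explicit solvent molecule and with no thiol or added base.

Partner A is `[S-:4]C1CC1`, which bears S4, and partner B is `C[S:2][S:6]c1ccccc1Cl`, which bears S2 and S6. Partner A is built on a three-membered carbon ring. Partner B has a methyl group at one end and a benzene ring at the other, with a chlorine on the ring carbon next to the one that bears sulfur. S2 bears the methyl group and S6 bears the benzene ring. On the left, S4 carries the formal negative charge; on the right, S6 carries it. One bond forms, S4-S2, and one breaks, S2-S6. What the drawing leaves open is how far each of these two bonds has changed at the saddle point, and how much energy that takes.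

How close do the three sulfurs stand at the saddle point? The optimised structure has 2.83 Å for S4-S2 and 2.28 Å for S2-S6 at the transition state, with an angle S4-S2-S6 of 169° at the transition state. The ends of the path give the yardstick: an S2-S6 distance of 2.10 Å at the reactant end of the path and an S4-S2 distance of 2.10 Å at the product end of the path.

How far has each bond travelled by then? The bond orders are of Wiberg's kind, in the IAO basis and the charges are IAO charges, at B3LYP-D3(BJ)/ma-def2-SVP (with p functions on hydrogen). The saddle point carries an S4-S2 bond order of 0.26 at the transition state and an S2-S6 bond order of 0.70. S4-S2 has covered 26% of the way to its product bond order, and S2-S6 has covered 28% of the way to its product bond order. This is an early transition state.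

Which motion crosses the saddle point? The calculation finds a single imaginary frequency of 96i cm-1, and of the stretching of the two forming and breaking bonds in the imaginary mode, S4-S2 makes up 75%.

Which partner gives electrons on the way up? Take S4: the path begins with S4 with a charge of -0.87 e at the reactant end of the path and reaches S4 with a charge of -0.62 e at the transition state. S6 goes from S6 with a charge of 0.04 e at the reactant end of the path to S6 with a charge of -0.15 e at the transition state. Partner A has given up 0.28 e of charge at the transition state, and partner B has taken up 0.28 e of charge at the transition state. On the orbital side, the gap from the HOMO of partner B to the LUMO of partner A at B3LYP-D3(BJ)/ma-def2-SVP (with p functions on hydrogen), 7.3 eV, is larger than the gap from the HOMO of partner A to the LUMO of partner B at B3LYP-D3(BJ)/ma-def2-SVP (with p functions on hydrogen), 3.1 eV.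

What does it cost to bend each partner into this shape? Energies are given in electronic energy at ωB97M-V/def2-TZVP//B3LYP-D3(BJ)/ma-def2-SVP (with p functions on hydrogen) in a conductor-like polarizable continuum model of water and a barrier is counted from the separated molecules, unless something else is named; the geometries were optimised in that medium too. For the two partners, the electronic distortion energy of partner A at B3LYP-D3(BJ)/ma-def2-SVP (with p functions on hydrogen) in a conductor-like polarizable continuum model of water, 0.1 kcal/mol, is smaller than that of partner B, 4.9 kcal/mol. Against that stands an electronic interaction energy of -8.2 kcal/mol between the two distorted partners at the transition state at B3LYP-D3(BJ)/ma-def2-SVP (with p functions on hydrogen) in a conductor-like polarizable continuum model of water.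

So how high is the barrier? One set of structures, the saddle point and the minima on both sides as optimised at B3LYP-D3(BJ)/ma-def2-SVP (with p functions on hydrogen), gives a barrier in electronic energy above the separated molecules in a conductor-like polarizable continuum model of water of 2.6 kcal/mol at M06-2X/def2-TZVP, 4.7 kcal/mol at ωB97X-D/def2-TZVP and 2.5 kcal/mol at ωB97M-V/def2-TZVP.

And where does the step end? The two products lie at a reaction energy of -10.6 kcal/mol at ωB97M-V/def2-TZVP//B3LYP-D3(BJ)/ma-def2-SVP (with p functions on hydrogen) in a conductor-like polarizable continuum model of water, in electronic energy, between the separate, relaxed molecules of the two sides.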